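The question is how the reaction `C=[CH:4]C.N[NH:3][CH:6]=O>>C=[C:4](C)[NH:3]N.O=[CH2:6]` runs: which bonds change, where its transition state lies, and in what sequence the bonds move.

At the reactant end of the path stand two molecules. One is `C=[CH:4]C`: C4 is the inner carbon of its double bond and carries the methylene end, the methyl group and H4. The other is `N[NH:3][CH:6]=O`: N3 carries an amino group, one hydrogen of its own and the formyl group, whose carbon is C6, double-bonded to oxygen and holding one hydrogen of its own. On the product side stand `C=[C:4](C)[NH:3]N`, where C4 carries the methylene end, the methyl group and N3, and `O=[CH2:6]`, where C6 carries the oxygen, its own hydrogen and the former H4.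

Four bonds change: C4-N3 forms, H4-C6 forms, C4-H4 breaks, N3-C6 breaks. H4 moves from C4 to C6, and N3 moves from C6 to C4. The carbon-carbon double bond, the carbon-oxygen double bond and the nitrogen-nitrogen bond are drawn on both sides. At the transition state the reacting atoms form a ring of four atoms, with C4 joined to H4, H4 to C6, C6 to N3 and N3 to C4.

Three questions are open. Where along the path does the transition state lie? How high is it? Do the four bonds change together or one after the other?

Two conventions come in here. By bond order is meant the Wiberg bond order in the IAO basis, by charge the IAO charge. Now to the path itself: what follows is electronic energy at B3LYP-D3(BJ)/def2-SVP in the gas phase wherever nothing else is named, with each barrier counted from the complex of the two partners.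

On the position of the saddle point, the transition state comes at 48% of the stretch of the path in which the bonds change, and judged by how far the bond changes have come, the transition state is central. The place to look at there is the ring of four atoms: how far has H4 travelled from C4 to C6, and how firmly is N3 held by each carbon? 48% into the stretch of the path in which the bonds change, the electronic energy at B3LYP-D3(BJ)/def2-SVP in the gas phase stands at 84.2 kcal/mol above the complex of the two partners; H4-C6 is 1.63 Å long (bond order 0.25), C4-N3 is 1.56 Å long (0.80), C4-H4 is 1.26 Å long (0.60), N3-C6 is 1.59 Å long (0.75). The climb to the transition state comes to a barrier of 84.2 kcal/mol in electronic energy above the complex of the two partners at B3LYP-D3(BJ)/def2-SVP in the gas phase. Beside it stands a barrier of 87.4 kcal/mol in electronic energy above the complex of the two partners at ωB97M-V/def2-TZVP//B3LYP-D3(BJ)/def2-SVP in the gas phase.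

Now the sequence of the four bonds. As for the new bond at C4, along the path H4-C6 lags behind C4-N3, along the path C4-H4 lags behind C4-N3, and along the path N3-C6 lags behind C4-N3. For the hydrogen H4, along the path C4-H4 and H4-C6 change together. At what point does each bond reach its midpoint? C4-N3 is half changed at 32% of the stretch of the path in which the bonds change, and C4-H4 is half changed at 52% of that stretch. For the other two, H4-C6 is half changed at 54% of that stretch, and N3-C6 is half changed at 58% of that stretch. How many stages does the path have? The path runs in one stage.

The next place to look at is the close of this stretch: what remains of N3-C6, and what remains between C4 and H4? 100% into the stretch of the path in which the bonds change, the electronic energy at B3LYP-D3(BJ)/def2-SVP in the gas phase stands at 25.2 kcal/mol above the complex of the two partners; H4-C6 is 1.11 Å long (bond order 0.91), C4-N3 is 1.41 Å long (1.07), C4-H4 is 2.38 Å long (0.00), N3-C6 is 2.09 Å long (0.25). The point at 100% of that stretch is not the path's end: its energy stands 7.5 kcal/mol above the minimum at the product end of the path. The calculation gives a reaction energy in electronic energy between the minima at the two ends of the path at B3LYP-D3(BJ)/def2-SVP in the gas phase that comes to 17.7 kcal/mol.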